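A dimethylboryl group sits on a methylene carbon, and that methylene carbon sits next to a ketone carbonyl that carries a para-methoxyphenyl group: `COc1ccc([C:8](=[O:6])[CH2:1][B:5](C)C)cc1>>COc1ccc([C:8]([O:6][B:5](C)C)=[CH2:1])cc1`. The step drawn here, read from left to right, is a 1,3-shift of boron from carbon to oxygen in an alpha-boryl ketone.

Reactant, `COc1ccc([C:8](=[O:6])[CH2:1][B:5](C)C)cc1`, atom by atom. C8 is the carbonyl carbon: it has a double bond to O6, a single bond to C1 and a single bond to a benzene ring. That ring carries a methoxy group para to C8. C1 is the methylene carbon, with two hydrogens, and its other two neighbours are C8 and B5. B5 carries two methyl groups besides C1, so boron here has three carbons on it and nothing else. O6 is terminal, bonded to C8 alone. Both sides are neutral as drawn, with no formal charges anywhere, and one molecule goes to one molecule, so the two structures are isomers. Counting along the chain from C1, C8 is atom two and O6 is atom three, and that is the numbering in the name of the shift.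

Four bonds change, all among C1, C8, O6 and B5. B5-O6 forms. B5-C1 breaks. C1-C8 rises to a double bond. C8-O6 drops to a single bond. The benzene ring, its methoxy group and the two methyl groups on boron are drawn the same on both sides. The product, `[CH2:1]=[C:8]([O:6][B:5](C)C)c1ccc(OC)cc1`, is new in two places: O6 now bridges C8 and B5, so boron has two carbons and one oxygen on it, and C1 is now a terminal methylene end, double bonded to C8.

In this class one molecule passes through the saddle point; level, geometries and harmonic frequencies: B3LYP-D3(BJ)/def2-SVP, gas phase; both barriers count from the reactant at its lowest located minimum. The energy that vibrations keep at absolute zero, the zero-point energy, differs between starting point and saddle point: that difference is added. In electronic energy 8.3 kcal/mol, with zero-point energy 8.3 kcal/mol: this reaction's correction comes to 0.0 kcal/mol. In the 59 reactions counted for this class the median correction is -0.8 kcal/mol, four in five from -2.0 kcal/mol to -0.1 kcal/mol. Among these reactions a correction of -0.8 kcal/mol brought the electronic barrier to the one with zero-point energy, within a margin of 1.2 kcal/mol, in at least four cases in five. Here: 7.5 kcal/mol with the median correction, 8.3 kcal/mol by the calculation: 0.8 kcal/mol apart, inside the margin.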